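`C=[C:7]([N:2]=[C:5](N)N)[NH:9]O`

Four atoms make up the ring in which the bonds change at the saddle point: C7, N2, C5 and N9. How are they joined at the start? In `C=[C:7]([N:2]=[C:5](N)N)[NH:9]O` the carbon C7 carries a terminal methylene group, the nitrogen N2 and the nitrogen N9, and N9 bears a hydroxyl group. N2 is doubly bonded to C5, and C5 holds two amino groups. What has to happen to reach `C=[C:7]=[N:2][C:5](N)(N)[NH:9]O`? N9-C7 breaks and N9-C5 forms, so the hydroxylamino group moves from one carbon to the other across N2. C5-N2 drops to a single bond, and C7-N2 rises to a double bond. C5 then has four single bonds to nitrogen, and C7 stands between two double bonds.

That much the drawings tell. They give no height for the climb, and a height means nothing until its terms are fixed. What is being counted, and from where? Here energies are given in electronic energy at B3LYP-D3(BJ)/def2-SVP in the gas phase, unless something else is named, and a barrier is counted from the minimum at the reactant end of the path. The saddle point and the minima on both sides were optimised at B3LYP-D3(BJ)/def2-SVP, and every other level is a single point on those geometries.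

How high is the climb at the geometry's own level? The calculation gives a barrier of 56.7 kcal/mol in electronic energy above the minimum at the reactant end of the path at B3LYP-D3(BJ)/def2-SVP in the gas phase. Where does the path end? The calculation gives a reaction energy of 24.7 kcal/mol in electronic energy between the minima at the two ends of the path at B3LYP-D3(BJ)/def2-SVP in the gas phase.

Now keep the functional and the basis set and take away the dispersion term. What is the climb then? The calculation gives a barrier of 57.2 kcal/mol in electronic energy above the minimum at the reactant end of the path at B3LYP/def2-SVP//B3LYP-D3(BJ)/def2-SVP in the gas phase. How does that stand against the first value? By the calculation, going from B3LYP-D3(BJ)/def2-SVP to B3LYP/def2-SVP//B3LYP-D3(BJ)/def2-SVP, in electronic energy in the gas phase, moves the barrier, counted from the minimum at the reactant end of the path, by 0.5 kcal/mol, which counts as about the same. For the end of the path the calculation gives a reaction energy of 24.5 kcal/mol in electronic energy between the minima at the two ends of the path at B3LYP/def2-SVP//B3LYP-D3(BJ)/def2-SVP in the gas phase.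

Next, the other functional with the other basis set. The calculation gives a barrier of 54.0 kcal/mol in electronic energy above the minimum at the reactant end of the path at ωB97M-V/def2-TZVP//B3LYP-D3(BJ)/def2-SVP in the gas phase. For the end of the path it gives a reaction energy of 20.2 kcal/mol in electronic energy between the minima at the two ends of the path at ωB97M-V/def2-TZVP//B3LYP-D3(BJ)/def2-SVP in the gas phase. And the shift of the barrier against the geometry's own level? By the calculation, going from B3LYP-D3(BJ)/def2-SVP to ωB97M-V/def2-TZVP//B3LYP-D3(BJ)/def2-SVP, in electronic energy in the gas phase, lowers the barrier, counted from the minimum at the reactant end of the path, by 2.7 kcal/mol.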